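`CC(=O)O/[CH:6]=[CH:1]/[CH:5]=[CH:8]/C.N#C[C:4]#[CH:9]`

The ring to keep in view has six atoms, C6, C1, C5, C8, C4 and C9, and the whole step is drawn around it: `CC(=O)O/[CH:6]=[CH:1]/[CH:5]=[CH:8]/C.N#C[C:4]#[CH:9]>>CC(=O)O[C@H:6]1[CH:1]=[CH:5][C@@H:8](C)[C:4](C#N)=[CH:9]1`. As drawn, from left to right, this step is a Diels-Alder reaction with an alkyne as the dienophile.

Two molecules stand on the left. `C/[CH:8]=[CH:5]/[CH:1]=[CH:6]/OC(C)=O` is an open-chain dienyl acetate: C6, C1, C5 and C8 run in a row, with double bonds at C1-C6 and C8-C5, both drawn trans, and a single bond at C5-C1 between them. The acetoxy group sits on C6 through its oxygen, and a methyl group sits on C8. The other molecule, `[CH:9]#[C:4]C#N`, is cyanoacetylene: C4-C9 is its triple bond, the cyano group sits on C4, and C9 carries a hydrogen.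

One molecule stands on the right, `CC(=O)O[C@H:6]1[CH:1]=[CH:5][C@@H:8](C)[C:4](C#N)=[CH:9]1`, a carbon ring of six. C8-C4 forms, joining the methyl-bearing end of the chain to the cyano-bearing alkyne carbon. C6-C9 forms, joining the acetoxy-bearing end to the hydrogen-bearing alkyne carbon. No bond breaks outright. C5-C1 rises to a double bond, while C8-C5 and C1-C6 each drop to a single bond. C4-C9 drops from a triple to a double bond. C6 and C8 are stereocentres on the product side, each drawn with a defined configuration.

Everything here is at B3LYP-D3(BJ)/def2-SVP in the gas phase, the geometries and harmonic frequencies too; each reaction energy is the difference between the separate, relaxed molecules of the two sides: what the product side has, less what the reactant side has; the class is one in which two molecules become one; each species counts as an ideal gas at 1 atm, 298.15 K. This step has an electronic reaction energy of -62.7 kcal/mol; in free energy it stands at -45.1 kcal/mol: a correction of +17.6 kcal/mol. The entropy term alone comes to +13.9 kcal/mol: the product is one molecule where two moved and turned freely, and that motion is now vibration; beside the entropy term stands +3.7 kcal/mol of zero-point energy and thermal enthalpy. Taking every class together, over 22,021 computed steps in which two molecules become one, none larger than 28 non-hydrogen atoms, the median correction is +18.1 kcal/mol, four in five from +16.1 kcal/mol to +19.7 kcal/mol; so a step of no known class is estimated by its electronic reaction energy plus 18.1 kcal/mol, with 2.0 kcal/mol as the margin. That count is mostly of cycloadditions, though, and a whole class of any kind can lie outside its margin, often at about 15 kcal/mol. +16.6 kcal/mol is the median correction of 121 counted steps of this one class; four in five of them lie from +15.6 kcal/mol to +19.0 kcal/mol; the step told here stands inside that range. On a further step of the class the estimate of the reaction energy in free energy is its electronic reaction energy plus 16.6 kcal/mol, give or take 2.4 kcal/mol (how far that range reaches from its median); both margins are on the correction between the two kinds of energy, neither on the level's own error. Worked on this step, the rule by the count of molecules gives -44.6 kcal/mol; computed: -45.1 kcal/mol; 0.5 kcal/mol apart, inside the count's margin of 2.0 kcal/mol. With the class's median instead, -62.7 kcal/mol plus 16.6 kcal/mol makes -46.1 kcal/mol, 1.0 kcal/mol away from the computed -45.1 kcal/mol, inside the class's margin of 2.4 kcal/mol; of the two the rule by the count of molecules lands nearer.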